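Student: When someone quotes "the barrier" for this cycloaddition, which number do they mean?

Tutor: Start with the structures. The ylide `C/[N+:7]([CH2-:5])=[CH:4]\C#N` has a nitrogen, N7, that carries a methyl group and sits between two carbons. C5 is a bare methylene end with the formal negative charge, and C4 bears a cyano group. In the alkene `NC(=O)[CH:1]=[CH2:3]`, C1 carries the amide group and C3 is the terminal methylene. C4-C1 forms and C5-C3 forms, so a five-membered ring closes, giving `CN1CC[C@@H](C(N)=O)[C@H]1C#N`. The transition state has the endo shape, with the amide carbonyl group s-cis to the reacting C1-C3 double bond.

The forecaster reasoned that ylides of this kind are very reactive, so that a barrier with such an alkene should be low. It thought that the cyano group would temper that reactivity somewhat. For the reaction energy, the forecaster argued that two pi bonds would be traded for two sigma bonds and that the charge separation of the ylide would be lost. It expected a strong release of energy on that account.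

Now a convention is needed: unless something else is named, an energy here is an electronic energy at ωB97M-V/def2-TZVP on geometries from B3LYP-D3(BJ)/def2-SVP in the gas phase, and a barrier is counted from the separated molecules. With that settled, the saddle point has a barrier in electronic energy above the separated molecules at ωB97M-V/def2-TZVP//B3LYP-D3(BJ)/def2-SVP in the gas phase that comes to -5.7 kcal/mol. On the height of the climb, the blind forecast of 7.0 kcal/mol for the barrier in electronic energy above the separated molecules at ωB97M-V/def2-TZVP//B3LYP-D3(BJ)/def2-SVP in the gas phase lies 12.7 kcal/mol over the calculated value. The blind forecast of -40.0 kcal/mol for the reaction energy in electronic energy between the separate, relaxed molecules of the two sides at ωB97M-V/def2-TZVP//B3LYP-D3(BJ)/def2-SVP in the gas phase lies 24.7 kcal/mol over the calculated value.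

Next, the kind of energy. Zero-point energy is the vibrational energy that a molecule keeps even in its lowest vibrational state. Including it, the calculation finds a barrier in electronic energy with zero-point energy above the separated molecules at ωB97M-V/def2-TZVP//B3LYP-D3(BJ)/def2-SVP in the gas phase that comes to -3.5 kcal/mol. The thermal terms then lead to a barrier in enthalpy above the separated molecules at ωB97M-V/def2-TZVP//B3LYP-D3(BJ)/def2-SVP in the gas phase that comes to -4.4 kcal/mol. The step to free energy is another matter: going from electronic energy to free energy (harmonic, 1 atm) at B3LYP-D3(BJ)/def2-SVP in the gas phase raises the barrier, counted from the separated molecules, by 15.6 kcal/mol. The same saddle point is then quoted with a barrier in free energy (harmonic, 1 atm) above the separated molecules at ωB97M-V/def2-TZVP//B3LYP-D3(BJ)/def2-SVP in the gas phase that comes to 10.0 kcal/mol. Treating the low modes differently yields a barrier in free energy (low modes after Grimme, 1 atm) above the separated molecules at ωB97M-V/def2-TZVP//B3LYP-D3(BJ)/def2-SVP in the gas phase that comes to 10.3 kcal/mol. With the other standard state, one obtains a barrier in free energy (low modes after Grimme, 1 M) above the separated molecules at ωB97M-V/def2-TZVP//B3LYP-D3(BJ)/def2-SVP in the gas phase that comes to 8.4 kcal/mol.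

Last, the level of theory, with the structures left untouched: on the geometries optimised at B3LYP-D3(BJ)/def2-SVP, the saddle point's and those of the minima on both sides, the barrier in electronic energy above the separated molecules in the gas phase comes to -10.4 kcal/mol at B3LYP-D3(BJ)/def2-SVP, -5.7 kcal/mol at M06-2X/def2-TZVP, -8.0 kcal/mol at ωB97X-D/def2-SVP, -4.3 kcal/mol at ωB97X-D/def2-TZVP and -5.7 kcal/mol at ωB97M-V/def2-TZVP. Measured against the level of the geometries, set against B3LYP-D3(BJ)/def2-SVP, ωB97X-D/def2-SVP//B3LYP-D3(BJ)/def2-SVP raises the barrier, counted from the separated molecules, by 2.4 kcal/mol, both in electronic energy in the gas phase. With the other basis set, set against B3LYP-D3(BJ)/def2-SVP, ωB97X-D/def2-TZVP//B3LYP-D3(BJ)/def2-SVP raises the barrier, counted from the separated molecules, by 6.1 kcal/mol, both in electronic energy in the gas phase. And for the remaining functional, set against B3LYP-D3(BJ)/def2-SVP, M06-2X/def2-TZVP//B3LYP-D3(BJ)/def2-SVP raises the barrier, counted from the separated molecules, by 4.7 kcal/mol, both in electronic energy in the gas phase.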